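In `C[c:8]1[n:4][n:6](C2CCCC2)[c:2](=O)[o:1]1>>C[C:8]#[N+:4][N-:6]C1CCCC1.O=[C:2]=[O:1]`, the bonds that have to be broken are C8-O1 and N6-C2. The step drawn here, read from left to right, is a loss of carbon dioxide from a 1,3,4-oxadiazol-2(3H)-one to a nitrile imine.

Look at the reactant with me, `C[c:8]1[n:4][n:6](C2CCCC2)[c:2](=O)[o:1]1`. What do you see? You see a five-membered ring made of C8, N4, N6, C2 and O1. Walk round it: O1 joins C8 to C2, C2 is joined to N6, N6 is joined to N4, and N4 takes you back to C8.

What sits at the reacting atoms? C8 bears a methyl group, and N6 bears a cyclopentyl group. C2 carries one substituent, an exocyclic oxygen, which makes it a carbonyl carbon. N4 and O1 bear no substituent at all; each has just its two ring neighbours.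

Now cut the ring where it has to open. Where are the cuts? They lie at C8-O1 and at N6-C2, and you can see that these two cuts part the ring into two fragments. One fragment holds C2, O1 and the carbonyl oxygen. The other holds C8, N4 and N6, and N4 stays bonded to N6 in it. Neither fragment keeps the heterocyclic ring.

What is new in them? In `O=[C:2]=[O:1]`, C2-O1 rises to a double bond, and C2 now bears two doubly bonded oxygens. In the open chain `C[C:8]#[N+:4][N-:6]C1CCCC1`, C8-N4 is a triple bond, N4 carries a formal positive charge, and N6 carries a formal negative charge beside its cyclopentyl group.

On geometries from B3LYP-D3(BJ)/def2-SVP throughout: electronic energies in the gas phase, with barriers from the reactant at its lowest located minimum. This step's barrier is 54.8 kcal/mol at B3LYP/def2-SVP and 55.4 kcal/mol at B3LYP-D3(BJ)/def2-SVP: it moves by +0.6 kcal/mol. For that change the class's median is +0.1 kcal/mol over 54 steps computed alike; eight of ten lie between -0.1 kcal/mol and +0.2 kcal/mol; this step lies over the upper end of that span. The class's median move, +0.1 kcal/mol, is small: what counts on a next step of this class computed alike is the allowance: the barrier at B3LYP/def2-SVP with the median added came within 0.2 kcal/mol of the barrier at B3LYP-D3(BJ)/def2-SVP in eight of ten or more of these steps. On this step itself 54.8 kcal/mol with the median added gives 54.9 kcal/mol, 0.5 kcal/mol from the 55.4 kcal/mol at B3LYP-D3(BJ)/def2-SVP: outside that allowance; without the median added the miss is 0.6 kcal/mol; this step is one of the 54 steps counted.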